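`CC(C)[C@@H]1CC[C@@H](C)C[C@H]1OC(=O)c1cc[c:2]([I:1])cc1.[Cu:3]<-1(<-[n]2ccc(cc2-c2cc(C(C)(C)C)cc[n]21)C(C)(C)C)[N:4]1C(=O)CCC1`

I begin with the groups next to the metal. Copper Cu3 is the centre of this step, and I read its neighbours before anything else. Here is the whole step: `CC(C)[C@@H]1CC[C@@H](C)C[C@H]1OC(=O)c1cc[c:2]([I:1])cc1.[Cu:3]<-1(<-[n]2ccc(cc2-c2cc(C(C)(C)C)cc[n]21)C(C)(C)C)[N:4]1C(=O)CCC1>>[Cu:3]<-1([c:2]2ccc(cc2)C(=O)O[C@H]2[C@H](C(C)C)CC[C@H](C2)C)([N:4]2C(=O)CCC2)([I:1])<-[n]2c(-c3[n]1ccc(C(C)(C)C)c3)cc(C(C)(C)C)cc2`. In the starting complex Cu3 holds di-tert-butylbipyridine and a deprotonated pyrrolidinone. The bipyridine holds Cu3 through both of its ring nitrogens, and each pyridine ring carries a tert-butyl group. The pyrrolidinone is a five-membered ring, and its N4 sits between the ring carbonyl and a ring methylene, with Cu3 as third neighbour. The origin of the geometries and energies is the neural network potential OrbMol v2. Now the other partner. It is an ester of menthol and a benzoic acid. Its benzene ring carries the ester carbon and, para to it, C2 with iodine I1. The two molecules make up a single complex at the start. At the start the aryl halide lies beside the complex and is not bound to Cu3, so the barrier holds its whole approach. I follow the atoms that move. As drawn, Cu3-C2 and Cu3-I1 form while C2-I1 breaks. The ester and the menthyl ring stay as drawn. What happens here is the cleavage of an aryl-halogen bond at a neutral copper complex, an oxidative addition. The drawing leaves me with questions. Which spin state do I work in? How far has C2-I1 stretched at the transition state? How much of the new bond to C2 stands there? Is I1 already held by Cu3 at that point? What happens to the angles around Cu3? And what does the climb cost? All three points were computed with paired spins, as a singlet. I go through the atoms in turn. C2-I1 goes from 2.09 Å through 2.45 Å at the transition state to 3.04 Å. Next comes the forming side. At the saddle point Cu3-C2 is 2.03 Å, after the step 1.90 Å. Cu3-I1 goes from 2.52 Å in the transition structure to 2.49 Å after the step. Now the angles. The angle C2-Cu3-I1 is 64° at the saddle point and 86° after the step. The angle N4-Cu3-C2 passes from 91° at the saddle point to 84° after the step. The lactam gets a look too. Cu3-N4 is 1.97 Å at the transition state and 1.90 Å after the step. After the step Cu3 holds both bipyridine nitrogens, N4, C2 and I1. Now I turn to the energies. OrbMol v2 was fitted to ωB97M-V/def2-TZVPD; a small network trained at this level on like steps corrected the electronic energies. The electronic energies hold no zero-point energy. Counting starts at the starting minimum, with gas-phase electronic energy. The step demands a climb of 21.7 kcal/mol to the saddle point. The start is one located arrangement of the partners, in one conformer, which need not be the lowest. The end lies 17.1 kcal/mol above the start. The end faces an activation barrier of 4.6 kcal/mol for the way back. Just this step of the cycle was calculated. At the end of this step one nitrogen of the chelating ligand is held only loosely by copper.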